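How high is the barrier of the step `C[C:3](Cl)=[C:6]=O.O=[C:8]=[CH:4]Br>>C[C@:3]1(Cl)[C:6](=O)[C@H:4](Br)[C:8]1=O`, and what does its transition state look like?

A forecaster could see the structures, the bonds that change, the level and the medium, and it could see no number of the calculation. The step drawn here, read from left to right, is a [2+2] cycloaddition of two ketenes to a cyclobutane-1,3-dione. Partner A is `C[C:3](Cl)=[C:6]=O`, which bears C3 and C6, and partner B is `O=[C:8]=[CH:4]Br`, which bears C4 and C8. In partner A, C3 carries a methyl group and a chlorine atom, and C6 is the central carbon, double-bonded to C3 and to oxygen. In partner B, C4 carries a bromine atom and a hydrogen atom, and C8 is the central carbon, double-bonded to C4 and to oxygen. C3-C8 and C6-C4 are the new bonds. The product holds a ring of four carbon atoms.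

The forecaster reasoned that the methyl group and the chlorine lone pair would push electron density onto C3, which would then be the better nucleophilic end. It expected the bromine next to C8 to make C8 more electrophilic. The forecaster concluded that C3-C8 would be the first bond to form, and that it would be well formed at the transition state. It reasoned that C6-C4 would have to wait for C3-C8, because C4 bearing bromine should be a weaker nucleophile and C6 a weaker electrophile. That bond should still be long at the saddle point, with ring closure coming after the barrier. The forecaster argued that the gas phase would offer no solvent to stabilise a polarised transition state. It thought that halogens on both partners would make them reasonably reactive, and that these two effects would set the barrier above the complex. The forecaster concluded that the transition state would be central, because C3-C8 would be nearly formed while C6-C4 would be barely started.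

The level is ωB97X-D/def2-SVP//B3LYP-D3(BJ)/def2-SVP in the gas phase and the energies are given in electronic energy, unless something else is named; a barrier is counted from the complex of the two partners. How high is the climb? Keeping the structures of the saddle point and of the minima on both sides as B3LYP-D3(BJ)/def2-SVP gave them, the barrier in electronic energy above the complex of the two partners in the gas phase is 14.9 kcal/mol at B3LYP-D3(BJ)/def2-SVP, 13.0 kcal/mol at PBE0-D3(BJ)/def2-TZVP, 17.5 kcal/mol at ωB97M-V/def2-TZVP, 18.7 kcal/mol at ωB97X-D/def2-TZVP and 17.4 kcal/mol at ωB97X-D/def2-SVP. The blind forecast of 27.0 kcal/mol for the barrier in electronic energy above the complex of the two partners at ωB97X-D/def2-SVP//B3LYP-D3(BJ)/def2-SVP in the gas phase was 9.6 kcal/mol too high.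

Now the cost of the shape of the saddle point. The electronic distortion energy of partner B at B3LYP-D3(BJ)/def2-SVP in the gas phase, 22.0 kcal/mol, is larger than that of partner A, 11.1 kcal/mol. Against this stands an electronic interaction energy of -24.1 kcal/mol between the two distorted partners at the transition state at B3LYP-D3(BJ)/def2-SVP in the gas phase. For the whole step the calculation has a reaction energy of -35.4 kcal/mol in electronic energy between the minima at the two ends of the path at ωB97X-D/def2-SVP//B3LYP-D3(BJ)/def2-SVP in the gas phase.

Next comes the geometry of the saddle point, which has a single imaginary frequency of 313i cm-1. The optimised structure shows a C3-C8 distance of 1.84 Å at the transition state. The forecast of 1.90 Å for C3-C8 was 0.06 Å too long, which counts as a hit. The other forming bond stands at a C6-C4 distance of 2.72 Å. The forecast of 2.60 Å for C6-C4 was 0.12 Å too short, which counts as a hit.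

How far have the bonds come? Charges are IAO charges and bond orders are Wiberg bond orders in the IAO basis, at B3LYP-D3(BJ)/def2-SVP. The two forming bonds stand at C3-C8 with a bond order of 0.52 at the transition state and C6-C4 with a bond order of 0.08. Inside the partners, the computed orders are C3-C6 with a bond order of 1.25 and C4-C8 with a bond order of 1.51. C3-C8 has made 58% of its change in bond order, and C6-C4 has made 9% of its change in bond order. On average the two forming bonds stand at 33% of their change in bond order. The blind forecast that the transition state would be central does not hold: the transition state is early.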